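Let us begin with what the forecaster could see, and what not. It saw the two drawn structures, the list of changing bonds and the setting of the calculation; it saw no number. You can look at the same drawings: the reactant is `C/[CH:1]=[C:4](\N)[O:9][C:5]#[N:6]` and the product is `C[CH:1]([N+:6]#[C-:5])[C:4](N)=[O:9]`.

What do the drawings alone tell you? In the reactant O9 carries the cyano group through C5, and C4 bears the amino group. In the product N6 is attached to C1, and C5 is a terminal carbon with a formal negative charge. Between the two pictures C1-N6 forms and O9-C5 breaks. C4-O9 rises to a double bond, and C4-C1 drops to a single bond. The reacting atoms C1, C4, O9, C5 and N6 make a ring of five at the transition state.

How did the forecaster argue from there? The forecaster pictured a compact heterolytic reorganisation, in which cyanide would leave oxygen and would recombine through its nitrogen end at C1. It reasoned that the amino group on C4 should put negative charge on C1, and that the same group should support the carbonyl growing at C4. The forecaster thought that the small ring and a separation of charge should cost energy, and that the push of the amino group would temper that cost. From this it guessed its barrier. For the geometry, the forecaster expected the breaking bond to be stretched beyond a normal bond but still partly bonding. It expected the forming bond to be the longer of the two. The forecaster judged that the transition state would be central.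

Now to the calculation.

The saddle point and the energies are the RGD1 data set's: electronic energies at B3LYP-D3/TZVP in the gas phase, each side as the set optimised it. The set assigned the saddle point to this reaction with a trained classifier and reports no path followed from it at a DFT level. Bond orders (Wiberg, IAO basis) and IAO charges are ours, at B3LYP-D3(BJ)/def2-SVP on the set's geometries.

Where do the two bonds stand at the saddle point? The calculation gives lengths of 1.96 Å for C1-N6 and 1.41 Å for O9-C5 at the transition state. In bond orders it gives C1-N6 with a bond order of 0.49 and O9-C5 with a bond order of 0.97. On how far each has come: C1-N6 stands at 48% of its change in bond order, and O9-C5 stands at 16% of its change in bond order. Comparing the two shares, at the transition state, C1-N6 is further along than O9-C5. On the pair as a whole: the two forming and breaking bonds have made 32% of their change in bond order on average at the transition state. The two flanking bonds appear as C4-O9 with a bond order of 1.11 and C4-C1 with a bond order of 1.29. And the charge on the carbon that receives nitrogen? The calculation gives C1 with a charge of -0.21 e.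

How high is the saddle point? The calculation gives a 48.9 kcal/mol barrier above the reactant. For the step as a whole it gives a -24.0 kcal/mol reaction energy. For the back reaction it gives a 72.9 kcal/mol reverse barrier above the product.

You can now go item by item. On the forming bond: the blind forecast of 2.10 Å for C1-N6 at the transition state is 0.14 Å longer than the calculated value and counts as a hit. On the breaking bond: the forecast of 1.90 Å for O9-C5 is 0.49 Å longer than the calculated value. On the position of the transition state: the blind forecast that the transition state would be central does not hold: the transition state is early. On the barrier: the blind forecast of 33.0 kcal/mol for the barrier lies 15.9 kcal/mol under the calculated value.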